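Student: How high is the barrier for closing `C=N/N=C(\C)N` to the ring compound, and how does the number move when the level of theory changes?

Tutor: Let us begin with the structures as drawn. With labels the reactant is `C/[C:9](N)=[N:2]\[N:5]=[CH2:7]`, an open chain. C9 carries a methyl group and an amino group and is double-bonded to N2. N2 is joined by a single bond to N5, and N5 is double-bonded to C7, a methylene end that bears only hydrogens. The product is `C[C:9]1(N)[N:2]=[N:5][CH2:7]1`. The two carbon ends of the chain have to meet, so C9-C7 forms. C9-N2 drops to a single bond, N2-N5 rises to a double bond, and C7-N5 drops to a single bond. In the product C9 keeps its methyl and amino groups and has four single bonds. At the saddle point the reacting atoms C9, N2, N5 and C7 form a ring of four atoms.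

Before any energy we need a convention: unless something else is named, an energy here is an electronic energy at B3LYP-D3(BJ)/def2-SVP in the gas phase, and a barrier is counted from the minimum at the reactant end of the path. The saddle point and the minima on both sides of it were optimised at that level, and every other level is a single point on those geometries.

How high is the climb at the geometry's own level? The calculation gives a barrier of 49.7 kcal/mol in electronic energy above the minimum at the reactant end of the path at B3LYP-D3(BJ)/def2-SVP in the gas phase. And where does the ring compound lie against the open chain? The calculation gives a reaction energy of 25.7 kcal/mol in electronic energy between the minima at the two ends of the path at B3LYP-D3(BJ)/def2-SVP in the gas phase.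

What does the same functional give when its dispersion term is left off? For the climb the calculation gives a barrier of 50.6 kcal/mol in electronic energy above the minimum at the reactant end of the path at B3LYP/def2-SVP//B3LYP-D3(BJ)/def2-SVP in the gas phase, and for the two ends it gives a reaction energy of 26.8 kcal/mol in electronic energy between the minima at the two ends of the path at B3LYP/def2-SVP//B3LYP-D3(BJ)/def2-SVP in the gas phase. Set against the starting level, going from B3LYP-D3(BJ)/def2-SVP to B3LYP/def2-SVP//B3LYP-D3(BJ)/def2-SVP, in electronic energy in the gas phase, moves the barrier, counted from the minimum at the reactant end of the path, by 0.9 kcal/mol, which counts as about the same.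

Now the other functional, with its own basis set. Here the calculation gives a barrier of 49.1 kcal/mol in electronic energy above the minimum at the reactant end of the path at M06-2X/def2-TZVP//B3LYP-D3(BJ)/def2-SVP in the gas phase. For the ends of the path it gives a reaction energy of 21.2 kcal/mol in electronic energy between the minima at the two ends of the path at M06-2X/def2-TZVP//B3LYP-D3(BJ)/def2-SVP in the gas phase. As for the barrier, going from B3LYP-D3(BJ)/def2-SVP to M06-2X/def2-TZVP//B3LYP-D3(BJ)/def2-SVP, in electronic energy in the gas phase, moves the barrier, counted from the minimum at the reactant end of the path, by 0.6 kcal/mol, which counts as about the same.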